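Notes to self on the ring closure of `[CH2-]/[N+](C)=C\C#N` with `C#CC#N`, labelled as `C/[N+:6]([CH2-:9])=[CH:5]/C#N.N#C[C:4]#[CH:1]>>C[N:6]1[CH2:9][C:4](C#N)=[CH:1][C@H:5]1C#N`.

Start with what sits where. In `C/[N+:6]([CH2-:9])=[CH:5]/C#N` the positive N6 carries a methyl group and lies between two carbons: C9, a bare methylene end with the formal negative charge, and C5, which bears one hydrogen and a cyano group. In `N#C[C:4]#[CH:1]` the triple bond joins C1, the terminal carbon with its hydrogen, to C4, which bears the other cyano group. So each partner has one cyano-bearing reacting carbon and one that has only hydrogen.

The product `C[N:6]1[CH2:9][C:4](C#N)=[CH:1][C@H:5]1C#N` is a five-membered ring. Reading round it: N6, C9, C4, C1, C5, back to N6. The C5-C1 bond forms and the C9-C4 bond forms. That pairing puts the cyano-bearing C5 on the hydrogen-bearing C1, and the methylene C9 on the cyano-bearing C4. C1-C4 drops to a double bond and C5-N6 drops to a single bond in the drawn product. The formal charges on N6 and C9 are gone in the ring, and C5 becomes a stereocentre.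

Questions to carry along the path. How long are the two forming bonds at the reactant end of the stretch, and how long at the product end? Where on the path does the transition state lie? How high is the barrier? Do the bonds change in one go or in separate stages?

Conventions, so I do not mix things up later: charges are IAO charges and bond orders are Wiberg bond orders in the IAO basis. Also, the level is B3LYP-D3(BJ)/def2-SVP in the gas phase and the energies are given in electronic energy, unless something else is named; a barrier is counted from the complex of the two partners.

Reactant end. The things to look at are the two carbon-carbon gaps and what the energy is there. In the calculation, 2% into the stretch of the path in which the bonds change, the electronic energy at B3LYP-D3(BJ)/def2-SVP in the gas phase stands at 2.8 kcal/mol above the complex of the two partners; C5-C1 is 2.78 Å long (bond order 0.07), C9-C4 is 2.89 Å long (0.04).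

Next, the top of the profile. For its position, the transition state lies at 33% of the stretch of the path in which the bonds change. In terms of the bonds, judged by how far the bond changes have come, the transition state is early. At that place the geometry is worth writing down too: 33% into the stretch of the path in which the bonds change, the electronic energy at B3LYP-D3(BJ)/def2-SVP in the gas phase stands at 5.6 kcal/mol above the complex of the two partners; C5-C1 is 2.35 Å long (bond order 0.26), C9-C4 is 2.53 Å long (0.18).

The climb itself comes out as a 5.6 kcal/mol barrier in electronic energy above the complex of the two partners at B3LYP-D3(BJ)/def2-SVP in the gas phase. The single-point check on the same geometry has a 6.3 kcal/mol barrier in electronic energy above the complex of the two partners at ωB97M-V/def2-TZVP//B3LYP-D3(BJ)/def2-SVP in the gas phase.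

Now the question of stages. On this point, along the path the bonds change in one stage. The markers for each forming bond are these: C5-C1 reaches half of its change at 50% of the stretch of the path in which the bonds change, and C9-C4 reaches half of its change at 58% of that stretch.

Product end. Look again at the same two distances, now as ring bonds, and at where the energy has gone. Here, 97% into the stretch of the path in which the bonds change, the electronic energy at B3LYP-D3(BJ)/def2-SVP in the gas phase stands at 51.8 kcal/mol below the complex of the two partners; C5-C1 is 1.58 Å long (bond order 0.94), C9-C4 is 1.59 Å long (0.93).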